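Note to self on this one: the forecaster could see the structures, the bonds that change, the level and the medium, and it could see no number from the calculation. That is the position to reason from.

The step as drawn: `C[Si](C)(C)c1cc[c:2](-[c:9]2[n:1][o:4][c:7](=O)[o:5]2)o1>>C[Si](C)(C)c1cc[c:2]([N:1]=[C:9]=[O:5])o1.O=[C:7]=[O:4]`.

The step drawn here, read from left to right, is a loss of carbon dioxide from a dioxazolone to an isocyanate (the Lossen type).

First, what the drawing gives. The heterocycle is a five-membered ring. Going round it, the atoms are C9, N1, O4, C7, O5, and back to C9. C7 also carries a carbonyl oxygen. C9 is bonded to C2 of a furan ring, and a trimethylsilyl group stands on the other carbon next to the furan oxygen. On the product side, N1 is bonded to C2, and C7 has left with O4 as carbon dioxide. C2-N1 forms, while C2-C9, N1-O4 and C7-O5 break. C9-O5 rises to a double bond in the isocyanate, and O4-C7 rises to a double bond in the carbon dioxide.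

Now the forecast. The forecaster judged N1-O4 to be the weakest link in the ring, a single bond between two electronegative atoms. Its rupture should lead the motion and should be far along at the saddle point, though still incomplete. The forecaster expected the shift of the furan ring from C9 to nitrogen to lag behind that cleavage, and it expected C2-C9 to be stretched only slightly. For the barrier, the forecaster thought that the loss of carbon dioxide would pull the reaction along and keep the climb down. It also expected the furan ring to migrate readily, being electron-rich and further enriched by the silyl group, and that should trim the barrier a little more. It pictured a saddle point between reactant and product, with the breaking motions more developed than the forming ones, and it called that central.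

Now the calculation, starting with the geometry. The nitrogen-oxygen bond of the ring runs from an N1-O4 distance of 1.41 Å at the reactant end of the path to an N1-O4 distance of 1.95 Å at the transition state. The forecast of 1.85 Å for N1-O4 was 0.10 Å too short, which counts as a hit. The bond joining the furan ring to the heterocycle runs from a C2-C9 distance of 1.44 Å at the reactant end of the path to a C2-C9 distance of 1.49 Å at the transition state. The forecast of 1.58 Å for C2-C9 was 0.09 Å too long, which counts as a hit. The other ring bond that breaks runs from a C7-O5 distance of 1.38 Å at the reactant end of the path to a C7-O5 distance of 1.99 Å at the transition state. The new contact to nitrogen shows a C2-N1 distance of 2.08 Å, and then a C2-N1 distance of 1.37 Å at the product end of the path.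

A note on terms before grading the bonds: by bond order is meant the Wiberg bond order in the IAO basis, by charge the IAO charge, at B3LYP-D3(BJ)/def2-SVP. The two ring bonds that break show an N1-O4 bond order of 0.35 at the transition state and a C7-O5 bond order of 0.28. The link to the furan ring and the new contact show a C2-C9 bond order of 0.89 and a C2-N1 bond order of 0.21. The two carbon-oxygen links that end up double show a C9-O5 bond order of 1.45 and an O4-C7 bond order of 1.63. In terms of progress, N1-O4 stands at 65% of its change in bond order, and C7-O5 stands at 71% of its change in bond order. By this measure the guess that N1-O4 would lead the motion does not hold, since C7-O5 is slightly further along. For the pair at C2, C2-C9 stands at 18% of its change in bond order, and C2-N1 stands at 18% of its change in bond order. The four forming and breaking bonds have made 43% of their change in bond order on average. The blind forecast that the transition state would be central holds: the saddle point is central. Along the path the bonds change in one stage. Along the path N1-O4 changes before C2-C9, and along the path C7-O5 changes before C2-N1.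

The two ring oxygens are worth a line as well. O4 goes from a charge of -0.21 e on O4 at the reactant end of the path to a charge of -0.32 e on O4 at the transition state. O5 goes from a charge of -0.29 e on O5 at the reactant end of the path to a charge of -0.44 e on O5 at the transition state.

Energies are the last thing to write down. For all of them, unless something else is named, an energy here is an electronic energy at ωB97M-V/def2-TZVP on geometries from B3LYP-D3(BJ)/def2-SVP in the gas phase, and a barrier is counted from the minimum at the reactant end of the path. Across the step the calculation has a -43.3 kcal/mol reaction energy in electronic energy between the minima at the two ends of the path at ωB97M-V/def2-TZVP//B3LYP-D3(BJ)/def2-SVP in the gas phase. The climb comes out as a barrier of 42.8 kcal/mol in electronic energy above the minimum at the reactant end of the path at ωB97M-V/def2-TZVP//B3LYP-D3(BJ)/def2-SVP in the gas phase. The blind forecast of 31.0 kcal/mol for the barrier in electronic energy above the minimum at the reactant end of the path at ωB97M-V/def2-TZVP//B3LYP-D3(BJ)/def2-SVP in the gas phase was 11.8 kcal/mol too low.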